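Student: How high is the barrier when dihydrogen adds across the two ends of this conjugated imine, and what does the transition state look like?

Tutor: Let me begin with what a forecaster thought who saw only the drawn structures. The forecaster pictured one closed loop in which each end of the chain would take one hydrogen. It reasoned that the bond in dihydrogen should be costly to break, and that the barrier should be raised by this cost. The forecaster thought the two hydroxyl groups and the imine nitrogen would polarise the transfer, and it expected this to bring the barrier down somewhat. It expected the bond between the two hydrogens to be stretched past its normal length at the saddle point, and it expected the new bond at carbon to be still long there. The forecaster concluded that the transition state should lie near the middle of the path.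

Now the structures themselves. The whole step is `[H]/[N:6]=[C:1](C)/[C:8](O)=[C:3](/C)O.[H][H]>>C/[C:1]([NH2:6])=[C:8](/O)[CH:3](C)O`. To fix the names, partner A is `[H][H]`, which bears Ha and Hb, and partner B is `[H]/[N:6]=[C:1](C)/[C:8](O)=[C:3](/C)O`, which bears C1, C3, N6 and C8. Reading the drawing, C3-Hb forms, N6-Ha forms and Hb-Ha breaks, while the double bonds of the chain shift. The reacting atoms form a ring of six atoms at the transition state.

Geometry comes next. At carbon, the optimised saddle point has C3-Hb measuring 1.68 Å at the transition state. On that distance, the forecast of 1.55 Å for C3-Hb was 0.13 Å too short, which counts as a hit. The same structure shows N6-Ha measuring 1.26 Å. Dihydrogen starts with Hb-Ha measuring 0.76 Å at the reactant end of the path, and the saddle point has Hb-Ha measuring 1.16 Å at the transition state. The forecast of 1.02 Å for Hb-Ha was 0.14 Å too short, which counts as a hit. The saddle point carries a single imaginary frequency of 1766i cm-1, and of the stretching of the three forming and breaking bonds in the imaginary mode, Hb-Ha makes up 59%.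

Your question about the height needs a convention for the energies: the level is ωB97M-V/def2-TZVP//B3LYP-D3(BJ)/def2-SVP in the gas phase and the energies are given in electronic energy, unless something else is named; a barrier is counted from the separated molecules. A useful way to look at the climb is to split it between the two molecules. In the calculation, the 32.1 kcal/mol of electronic energy to distort partner A, the 41.4 kcal/mol of electronic energy to distort partner B and the electronic interaction energy of -17.2 kcal/mol between them add up to the barrier of 56.3 kcal/mol in electronic energy above the separated molecules at B3LYP-D3(BJ)/def2-SVP in the gas phase. On the same structures, a second functional gives a barrier of 62.0 kcal/mol in electronic energy above the separated molecules at M06-2X/def2-TZVP//B3LYP-D3(BJ)/def2-SVP in the gas phase. A third functional yields a barrier of 60.9 kcal/mol in electronic energy above the separated molecules at ωB97M-V/def2-TZVP//B3LYP-D3(BJ)/def2-SVP in the gas phase. Here the blind forecast of 38.0 kcal/mol for the barrier in electronic energy above the separated molecules at ωB97M-V/def2-TZVP//B3LYP-D3(BJ)/def2-SVP in the gas phase was 22.9 kcal/mol too low.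

What remains is where along the path the saddle point stands, and that is read from bond orders; the bond orders are of Wiberg's kind, in the IAO basis and the charges are IAO charges, at B3LYP-D3(BJ)/def2-SVP. For the three bonds that are made or broken, C3-Hb has covered 40% of the way to its product bond order at the transition state, N6-Ha has covered 60% of the way to its product bond order and Hb-Ha has covered 62% of the way to its product bond order. As a single figure, on average the three forming and breaking bonds stand at 54% of their change in bond order. As to the position, the blind forecast that the transition state would be central holds: the transition state is central.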